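For the step `COC(=O)[C:6]1=[C:1](Cl)[N:10](C)[C:9](=[O:7])[C:5]1=[O:4]>>COC(=O)[C:6](/[C:1](Cl)=[N:10]/C)=[C:5]=[O:4].[C-:9]#[O+:7]`, which bonds change between the labelled atoms, and what barrier does the step have?

The reactant is a five-membered ring of C6, C1, N10, C9 and C5. N10 carries a methyl group, C1 a chlorine atom and C6 the methyl ester group. C9 and C5 are neighbouring ring carbonyl carbons, with O7 on C9 and O4 on C5, and the ring's carbon-carbon double bond joins C6 and C1. The step drawn here, read from left to right, is a loss of carbon monoxide from a pyrrole-2,3-dione to an imidoylketene. Two bonds break, N10-C9 and C9-C5, and both are bonds of C9, which departs with O7 as carbon monoxide, `[C-]#[O+]`. The ring opens to the chain `C/[N:10]=[C:1](\Cl)[C:6](=[C:5]=[O:4])C(=O)OC`. In it, N10-C1 rises to a double bond, C6-C1 drops to a single bond and C5-C6 rises to a double bond; in the departing carbon monoxide, C9-O7 rises to a triple bond. C5 is now the central carbon of the ketene, and C6 bears the ester group and the imidoyl carbon C1.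

Counted from the reactant at its lowest located minimum: electronic energies, gas phase, geometries from B3LYP-D3(BJ)/def2-SVP throughout. 41.3 kcal/mol at B3LYP-D3(BJ)/def2-SVP, 39.8 kcal/mol at ωB97M-V/def2-TZVP: this step's barrier moves by -1.5 kcal/mol between the two. The 218 steps of its class computed alike show -2.7 kcal/mol in the median for that change, eight of ten between -3.5 kcal/mol and -1.5 kcal/mol: this step lies at the upper edge of that span. The barrier at B3LYP-D3(BJ)/def2-SVP with the class's median added came within 1.2 kcal/mol of the barrier at ωB97M-V/def2-TZVP in eight of ten or more of these steps: allow for as much on a next step of the class. If nothing is added, this step's barrier at B3LYP-D3(BJ)/def2-SVP is 1.5 kcal/mol off the one at ωB97M-V/def2-TZVP; adding the median gives 38.6 kcal/mol and leaves 1.2 kcal/mol: within the allowance. This step belongs to the 218 steps counted.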